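Question: for the addition of `[H]/N=[C:1](\N)[N:2](C)C` to `C/[CH:4]=[CH:8]\N`, giving the single product `[H]/N=[C:1](\N)[CH:8](N)[CH:4](C)[N:2](C)C`, how high is the barrier, how long are the two changing bonds to N2 at the transition state, and where does that transition state stand between reactants and product?

The forecaster thought at once of an insertion of a carbon-carbon double bond into a carbon-nitrogen single bond. It reasoned that an exchange of this kind in a ring of four atoms would have no favourable orbital arrangement, so that the barrier should be very high. The forecaster argued further that the bond to be broken should be strengthened by the conjugation of its neighbours, and that this conjugation would be given up with the dimethylamino group. That should add to the cost. The forecaster also judged the polarity of the alkene partner to be mismatched with the bonds that have to be made. It reasoned that the amino group would make the other alkene carbon the nucleophilic one, so that charge separation should give little help. On the geometry, the forecaster assumed that the old bond from N2 would have to be largely broken before the lone pair of the amine could turn toward its new carbon. The old bond should therefore be strongly stretched, and the new bond from N2 was expected to be long as well. The forecaster concluded that a heavily broken old bond and a partly made new one would mean a central transition state.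

What the drawn structures fix is this. C1-C8 forms and N2-C4 forms, while N2-C1 breaks, and C8-C4 drops to a single bond. The dimethylamino nitrogen N2 is bonded to C1 in the reactant and to C4 in the product. C8 bears the amino group on both sides, and C4 bears the methyl group. At the transition state the reacting atoms C1, N2, C4 and C8 form a ring of four atoms.

The RGD1 data set reports no path followed from this saddle point at a DFT level; it assigned the saddle point to this reaction with a trained classifier. The saddle point and the energies are the set's: electronic energies at B3LYP-D3/TZVP in the gas phase, each side as the set optimised it, each molecule on its own. Ours, at B3LYP-D3(BJ)/def2-SVP on the set's geometries, are the bond orders (Wiberg, IAO basis) and the IAO charges.

The geometry comes before the energies. For the new bond from nitrogen, the optimised saddle point has an N2-C4 distance of 1.89 Å at the transition state. On that length, the forecast of 2.20 Å for N2-C4 was 0.31 Å too long. The old bond from the same nitrogen shows an N2-C1 distance of 1.55 Å. The forecast of 2.10 Å for N2-C1 was 0.55 Å too long. The carbon-carbon contact across the ring completes the picture with a C1-C8 distance of 2.10 Å.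

The bond orders describe the same ring. The calculation finds an N2-C4 bond order of 0.51 and an N2-C1 bond order of 0.83. The two carbon-carbon bonds show a C1-C8 bond order of 0.38 and a C8-C4 bond order of 1.21. As shares of each bond's change between reactants and product: N2-C4 has made 52% of its change in bond order, and N2-C1 has made 26% of its change in bond order. For the third bond, C1-C8 has made 39% of its change in bond order. Over the ring as a whole, on average the three forming and breaking bonds stand at 39% of their change in bond order. As to where the saddle point stands, the blind forecast that the transition state would be central does not hold: the saddle point is early.

Now the energies. The product side gives a reaction energy that comes to -9.8 kcal/mol. For the way back there is a 71.6 kcal/mol reverse barrier above the product. In the forward direction the computed climb is a barrier of 61.8 kcal/mol above the separate reactants. Set against this number, the blind forecast of 88.0 kcal/mol for the barrier was 26.2 kcal/mol too high.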